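The forecaster could see the structures, the bonds that change, the level and the medium. It could see no number of the calculation. A careful reader asks at each turn what the structures alone can settle.

The step is `C[C:3](C)=[N+:5]=[N-:7].C[C:1]#[C:2]c1ncco1>>C[C:3]1(C)[N:5]=[N:7][C:1](C)=[C:2]1c1ncco1`. As drawn, from left to right, this step is a 1,3-dipolar cycloaddition of a diazo compound to an alkyne. Partner A is `C[C:3](C)=[N+:5]=[N-:7]`, which bears C3, N5 and N7, and partner B is `C[C:1]#[C:2]c1ncco1`, which bears C1 and C2. The drawing gives the following. C3 carries two methyl groups, C1 carries one methyl group, and C2 carries the oxazole ring. C3-C2 and N7-C1 are the two new bonds, and they close a ring of five atoms that holds C3, N5, N7, C1 and C2. C3-N5 drops to a single bond. C1 and C2 are joined by a triple bond in partner B and by a double bond in the product.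

What could be argued from that alone? The forecaster reasoned that the two methyl groups would raise the filled frontier orbital of partner A. It expected the oxazole ring to lower the empty orbital of partner B, and that should help the reaction. The forecaster argued that the stiff alkyne would push the barrier up. It expected the start from the complex of the two partners to add to the climb. The forecaster reasoned that C3 would lead the attack on the alkyne, and it expected some resistance where C3 meets C2, the carbon that bears the ring. N7 would meet less resistance at C1, the carbon that bears the methyl group. So the forecaster expected C3-C2 to be the shorter of the two forming bonds at the transition state, though the resistance should keep that distance from closing too far. The forecaster pictured long forming bonds and a mildly bent alkyne, and it concluded that the transition state would be central.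

What has to be known next? How far apart do the reacting atoms stand at the top of the path? For the two carbons, the optimised structure has C3-C2 at 2.35 Å at the transition state. The forecast of 2.30 Å for C3-C2 was 0.05 Å too short, which counts as a hit. The question repeats for the other pair of atoms, where the structure has N7-C1 at 2.30 Å. On this second distance, the forecast of 2.42 Å for N7-C1 was 0.12 Å too long, which counts as a hit. For scale, the closed ring has C3-C2 at 1.51 Å at the product end of the path and N7-C1 at 1.43 Å.

A distance still leaves open how much bond stands across it. In what follows, the charges are IAO charges and the bond orders are of Wiberg's kind, in the IAO basis, at B3LYP-D3(BJ)/def2-SVP. The bond order of C3-C2 at the transition state, 0.24, and that of N7-C1, 0.24, are about the same. Counted against the whole path, C3-C2 has made 25% of its change in bond order at the transition state, and N7-C1 has made 22% of its change in bond order. The two forming bonds have made 23% of their change in bond order on average. Where does that place the top of the path? The blind forecast that the transition state would be central does not hold: the saddle point is early.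

The bonds of the two partners are the next thing to check. The optimised structure has C3-N5 with a bond order of 1.32 at the transition state, C2-C1 with a bond order of 2.41 and N5-N7 with a bond order of 2.27. Has any charge passed between the partners by then? Partner A has given up 0.15 e of charge at the transition state, and partner B has taken up 0.15 e of charge at the transition state. Atom by atom, the calculation has -0.04 e on C3 at the reactant end of the path and 0.05 e on C3 at the transition state. For the nitrogen end it has -0.21 e on N7 at the reactant end of the path and -0.13 e on N7 at the transition state. Which pair of frontier orbitals stands nearer in energy? The gap from the HOMO of partner B to the LUMO of partner A at B3LYP-D3(BJ)/def2-SVP, 5.4 eV, is larger than the gap from the HOMO of partner A to the LUMO of partner B at B3LYP-D3(BJ)/def2-SVP, 4.4 eV. And how many stages does the path have? The path runs in one stage.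

Only now comes the question of energy, and its terms need fixing: unless something else is named, an energy here is an electronic energy at ωB97M-V/def2-TZVP on geometries from B3LYP-D3(BJ)/def2-SVP in the gas phase and a barrier is counted from the complex of the two partners. For the balance of the whole step, the calculation has a reaction energy that comes to -59.5 kcal/mol in electronic energy between the minima at the two ends of the path at ωB97M-V/def2-TZVP//B3LYP-D3(BJ)/def2-SVP in the gas phase. Does the medium matter for the height of the climb? Going from the gas phase to the SMD (solvation model based on density) continuum model of acetonitrile at B3LYP-D3(BJ)/def2-SVP, in electronic energy, moves the barrier, counted from the complex of the two partners, by 1.0 kcal/mol: the two values count as about the same. What remains is the height itself, method by method. The barrier in electronic energy above the complex of the two partners in the gas phase, always with the saddle point and the minima on both sides as optimised at B3LYP-D3(BJ)/def2-SVP, comes to 13.3 kcal/mol at B3LYP-D3(BJ)/def2-SVP, 12.5 kcal/mol at PBE0-D3(BJ)/def2-SVP, 13.0 kcal/mol at PBE0-D3(BJ)/def2-TZVP, 15.7 kcal/mol at ωB97X-D/def2-SVP and 14.0 kcal/mol at ωB97M-V/def2-TZVP. The blind forecast of 18.0 kcal/mol for the barrier in electronic energy above the complex of the two partners at ωB97M-V/def2-TZVP//B3LYP-D3(BJ)/def2-SVP in the gas phase was 4.0 kcal/mol too high.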